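In `CC[C:4]#[N+:8][O-:6].C/[CH:1]=[CH:2]/C=O>>CC[C:4]1=[N:8][O:6][C@H:2](C=O)[C@H:1]1C`, an ethyl group sits on C4, the carbon of the nitrile oxide `CC[C:4]#[N+:8][O-:6]`, while a methyl group sits on C1 and a formyl group on C2, the two alkene carbons of the aldehyde `C/[CH:1]=[CH:2]/C=O`. As drawn, from left to right, this step is a 1,3-dipolar cycloaddition of a nitrile oxide to an alkene. The nitrile oxide is drawn as a chain of three atoms, C4, N8 and O6, with C4 triply bonded to N8, a formal positive charge on N8 and a formal negative charge on O6. In the aldehyde, the double bond C1-C2 is drawn trans and stands directly beside the carbonyl group. The product is one neutral molecule with a ring of five atoms, running C4, N8, O6, C2, C1; three of these atoms come from the nitrile oxide and two from the aldehyde. Two bonds are new on the product side: C4-C1 forms between the two carbons that bear the ethyl and methyl groups, and O6-C2 forms between the oxygen and the carbon that bears the formyl group. No bond is gone altogether: C4-N8 drops to a double bond, and C1-C2 drops to a single bond. C1 and C2 are both drawn as stereocentres in the product, each with one hydrogen. By reaction energy is meant the difference between the separate, relaxed molecules of the two sides; both levels are run on one set of geometries, from B3LYP-D3(BJ)/def2-SVP; the energies are electronic, in the gas phase. This step's reaction energy reads -36.8 kcal/mol at B3LYP-D3(BJ)/def2-SVP and -44.2 kcal/mol at ωB97M-V/def2-TZVP, a shift of -7.4 kcal/mol. In this class, with 1,539 steps counted, shifts run from -9.6 kcal/mol to -5.8 kcal/mol in eight cases of ten, with a median of -7.2 kcal/mol; this step is among those counted and lies inside that span. With a further step of this class in hand, take 7.2 kcal/mol off the value at B3LYP-D3(BJ)/def2-SVP, and the result estimates that step's reaction energy at ωB97M-V/def2-TZVP; 2.4 kcal/mol is the margin, that span's farthest reach from its median; what the margin covers is the shift's spread among the counted steps, not the error of either level. For this step the rule yields -36.8 kcal/mol less 7.2 kcal/mol, that is -44.0 kcal/mol; the calculation at ωB97M-V/def2-TZVP has -44.2 kcal/mol; the difference, 0.2 kcal/mol, is inside the margin.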